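Start with what the forecaster could see, and what it could not: the structures, the bonds that change, the level, the medium and the question lay in front of it, while every number of the calculation stayed hidden. You now get that same view. Here is the step as drawn: `COC/[CH:6]=[S+:5]/[O-:3].FC(F)(F)[C:4]#[CH:8]>>COC[C@H:6]1[S:5][O:3][CH:8]=[C:4]1C(F)(F)F`.

The step drawn here, read from left to right, is a 1,3-dipolar cycloaddition of a sulfine (a thiocarbonyl oxide) to an alkyne.

Partner A is `COC/[CH:6]=[S+:5]/[O-:3]`, which bears O3, S5 and C6, and partner B is `[CH:8]#[C:4]C(F)(F)F`, which bears C4 and C8. Read partner A from the left: a methoxymethyl group sits on C6, C6 is doubly bonded to S5, and S5 is bonded to O3, with a formal plus on S5 and a formal minus on O3. Partner B has a triple bond between C4 and C8, with the trifluoromethyl group on C4 and a hydrogen on C8. What has to happen? Two bonds form, C6-C4 and O3-C8, and C6-S5 drops to a single bond. The product has a five-membered ring of C6, S5, O3, C8 and C4, with C4-C8 drawn as a double bond.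

What did the forecaster make of these structures? It reasoned that the trifluoromethyl group would pull electron density out of the alkyne, and it reasoned that the methoxymethyl group would slightly raise the filled orbital of the dipole. The forecaster expected C6 to be the terminus that reaches for C4, with the shorter of the two forming distances. The forecaster thought the oxygen terminus less nucleophilic and C8 less polarized (probably a mistake, since the oxygen is usually taken as a sulfine's nucleophilic end and C8 as this alkyne's electrophilic end), and on that premise it expected O3-C8 to remain the longer distance. The forecaster reasoned that bending the linear alkyne would cost energy, and it reasoned that the trifluoromethyl group and the sulfine would compensate. That balance was what it expected to fix the barrier. The forecaster pictured forming bonds still short of their final lengths, and it expected a central transition state.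

Now open the calculation. How close do the reacting atoms come? The optimised transition state has C6-C4 at 2.37 Å at the transition state, and the forecast of 2.20 Å for C6-C4 was 0.17 Å too short. For the second forming bond the structure shows O3-C8 at 2.02 Å, and the forecast of 2.40 Å for O3-C8 was 0.38 Å too long. Where do these two bonds end up? The path closes with C6-C4 at 1.52 Å at the product end of the path and O3-C8 at 1.34 Å.

How far has each bond come at the saddle point? You need a measure for that: bond orders are Wiberg bond orders in the IAO basis and charges are IAO charges, at B3LYP-D3(BJ)/def2-SVP. The new bonds show a C6-C4 bond order of 0.27 at the transition state and an O3-C8 bond order of 0.36. Alongside them stand a C6-S5 bond order of 1.40, a C4-C8 bond order of 2.47 and an S5-O3 bond order of 1.14. Put as progress, C6-C4 stands at 27% of its change in bond order, and O3-C8 stands at 30% of its change in bond order. At the transition state, O3-C8 and C6-C4 are about equally far along. On average the two forming bonds stand at 28% of their change in bond order at the transition state. And the look of the transition state? The blind forecast that the transition state would be central does not hold: this is an early transition state. The path has a single stage.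

What about charge? Compare -0.39 e on C6 at the reactant end of the path with -0.29 e on C6 at the transition state. Then do the same for the oxygen terminus, -0.80 e on O3 at the reactant end of the path beside -0.67 e on O3 at the transition state. Counted per molecule, partner A has given up 0.08 e of charge at the transition state, and partner B has taken up 0.08 e of charge at the transition state.

Now turn to energies, where one convention applies: what follows is enthalpy at ωB97M-V/def2-TZVP on geometries from B3LYP-D3(BJ)/def2-SVP in the gas phase wherever nothing else is named, with each barrier counted from the separated molecules. Take the frontier orbitals next: the gap from the HOMO of partner A to the LUMO of partner B at B3LYP-D3(BJ)/def2-SVP, 6.4 eV, is smaller than the gap from the HOMO of partner B to the LUMO of partner A at B3LYP-D3(BJ)/def2-SVP, 6.8 eV. What does the whole step deliver? The calculation arrives at a reaction energy of -57.7 kcal/mol in enthalpy between the separate, relaxed molecules of the two sides at ωB97M-V/def2-TZVP//B3LYP-D3(BJ)/def2-SVP in the gas phase.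

What is the price of reaching the saddle point? Begin with the two partners: the electronic distortion energy of partner A at B3LYP-D3(BJ)/def2-SVP in the gas phase, 9.7 kcal/mol, and that of partner B, 10.7 kcal/mol, are about the same. Between them, in their distorted shapes, stands an electronic interaction energy of -16.3 kcal/mol between the two distorted partners at the transition state at B3LYP-D3(BJ)/def2-SVP in the gas phase. The 9.7 kcal/mol of electronic energy to distort partner A, the 10.7 kcal/mol of electronic energy to distort partner B and the electronic interaction energy of -16.3 kcal/mol between them add up to the barrier of 4.1 kcal/mol in electronic energy above the separated molecules at B3LYP-D3(BJ)/def2-SVP in the gas phase.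

And how high is the climb in enthalpy? The calculation lands on a 16.4 kcal/mol barrier in enthalpy above the separated molecules at ωB97M-V/def2-TZVP//B3LYP-D3(BJ)/def2-SVP in the gas phase. The blind forecast of 17.0 kcal/mol for the barrier in enthalpy above the separated molecules at ωB97M-V/def2-TZVP//B3LYP-D3(BJ)/def2-SVP in the gas phase was 0.6 kcal/mol too high, which counts as a hit.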